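How high is the climb from the complex of these two molecules to the top of the path, and where does the path end? I start with the drawing, atoms first: `C[C:5](C)=[O+:7][O-:6].C1CC1C[SH:4]>>C[C:5](C)([O:7][OH:6])[S:4]CC1CC1`.

The step drawn here, read from left to right, is an addition of the S-H bond of a single thiol molecule across a carbonyl oxide, computed in the gas phase.

Partner A is `C[C:5](C)=[O+:7][O-:6]`, which bears C5, O6 and O7, and partner B is `[SH:4]CC1CC1`, which bears S4 and H4. In partner A, C5 carries two methyl groups and a double bond to O7. O7 bears the formal positive charge, and its neighbour O6 bears the formal negative charge. In partner B, S4 carries H4 and a methylene group. That methylene group is attached to a three-membered ring.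

Now the bookkeeping. Two bonds form, C5-S4 and O6-H4, and one breaks, S4-H4. C5-O7 drops to a single bond. The product has sulfur and oxygen on the same carbon, with a hydroperoxide oxygen pair on that carbon. That leaves me with some plain questions. Does the path stop at an intermediate on the way? What do the reacting bonds look like at the top? Which partner gives electrons to the other?

The first answer is short: the path runs in one stage. At the saddle point, the optimised structure has lengths of 2.60 Å for C5-S4 and 1.57 Å for O6-H4 and 1.46 Å for S4-H4 at the transition state. To judge those lengths, I need the ends of the path, which supply an S4-H4 distance of 1.36 Å at the reactant end of the path, a C5-S4 distance of 1.88 Å at the product end of the path and an O6-H4 distance of 0.98 Å.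

How far has each bond really come? For that question, by bond order is meant the Wiberg bond order in the IAO basis, by charge the IAO charge, at B3LYP-D3(BJ)/def2-SVP. C5-S4 stands at 29% of its change in bond order at the transition state. O6-H4 stands at 24% of its change in bond order, and S4-H4 stands at 22% of its change in bond order. At the transition state, O6-H4 and S4-H4 are about equally far along, and along the path O6-H4 and S4-H4 change together. Across the whole set, on average the three forming and breaking bonds stand at 25% of their change in bond order at the transition state, and this is an early transition state.

Next, the direction of electron flow between the partners. In the calculation, partner B has given up 0.05 e of charge at the transition state, and partner A has taken up 0.05 e of charge at the transition state.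

Now for the energies. Here the level is M06-2X/def2-TZVP//B3LYP-D3(BJ)/def2-SVP in the gas phase, energies are told in electronic energy and a barrier is measured from the complex of the two partners, save where something else is named. On the orbital side, the gap from the HOMO of partner B to the LUMO of partner A at B3LYP-D3(BJ)/def2-SVP, 4.7 eV, is smaller than the gap from the HOMO of partner A to the LUMO of partner B at B3LYP-D3(BJ)/def2-SVP, 6.9 eV. What does it cost to bend each partner into its shape at the top? Here, the electronic distortion energy of partner A at B3LYP-D3(BJ)/def2-SVP in the gas phase, 10.8 kcal/mol, is larger than that of partner B, 3.3 kcal/mol. Set against that cost stands an electronic interaction energy of -23.9 kcal/mol between the two distorted partners at the transition state at B3LYP-D3(BJ)/def2-SVP in the gas phase.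

That brings me back to the opening question and the height of the climb. In the calculation, keeping the structures of the saddle point and of the minima on both sides as B3LYP-D3(BJ)/def2-SVP gave them, the barrier in electronic energy above the complex of the two partners in the gas phase is 3.5 kcal/mol at B3LYP-D3(BJ)/def2-SVP, 2.1 kcal/mol at PBE0-D3(BJ)/def2-SVP, 3.3 kcal/mol at PBE0-D3(BJ)/def2-TZVP, 6.1 kcal/mol at ωB97X-D/def2-SVP and 6.3 kcal/mol at M06-2X/def2-TZVP.

And the far side of the top? The step ends with a -34.1 kcal/mol reaction energy in electronic energy between the minima at the two ends of the path at M06-2X/def2-TZVP//B3LYP-D3(BJ)/def2-SVP in the gas phase.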